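`Clc1ccc([C:3]([O:1][CH2:2][CH:8]=[CH2:7])=[CH2:5])cc1`

A: Start with the bonds. C5-C7 forms and O1-C2 breaks. That is the whole skeleton change in `Clc1ccc([C:3]([O:1][CH2:2][CH:8]=[CH2:7])=[CH2:5])cc1`.
B: And the bonds around them?
A: C3-O1 rises to a double bond, and so does C2-C8. C5-C3 drops to a single bond, as does C8-C7. The outcome is the ketone `Clc1ccc([C:3](=[O:1])[CH2:5][CH2:7][CH:8]=[CH2:2])cc1`, with a terminal alkene at the end of the chain.
B: Six atoms take part: O1, C2, C8, C7, C5, C3. What shape do they adopt at the saddle point?
A: There the reacting atoms form a ring of six atoms, a chair. The saddle point and the minima on both sides were optimised at B3LYP-D3(BJ)/def2-SVP; every other level is a single point on those structures.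
B: Then the open questions are these. How high is the barrier at the level of the geometries? By how much, and which way, does each of the other levels shift it?
A: The convention comes before any energy: what follows is electronic energy at B3LYP-D3(BJ)/def2-SVP in the gas phase wherever nothing else is named, with each barrier counted from the reactant at its lowest located minimum.
B: Shifts before barriers, please. Take the levels that share the hybrid of the geometries.
A: With the dispersion term left out, set against B3LYP-D3(BJ)/def2-SVP, B3LYP/6-31G(d)//B3LYP-D3(BJ)/def2-SVP raises the barrier, counted from the reactant at its lowest located minimum, by 1.2 kcal/mol, both in electronic energy in the gas phase. With it kept, set against B3LYP-D3(BJ)/def2-SVP, B3LYP-D3(BJ)/6-31G(d)//B3LYP-D3(BJ)/def2-SVP lowers the barrier, counted from the reactant at its lowest located minimum, by 2.4 kcal/mol, both in electronic energy in the gas phase.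
B: Next hybrid, with the triple-zeta basis?
A: Here set against B3LYP-D3(BJ)/def2-SVP, PBE0-D3(BJ)/def2-TZVP//B3LYP-D3(BJ)/def2-SVP raises the barrier, counted from the reactant at its lowest located minimum, by 1.2 kcal/mol, both in electronic energy in the gas phase.
B: And the two range-separated levels?
A: For one of them, set against B3LYP-D3(BJ)/def2-SVP, ωB97X-D/6-311+G(d,p)//B3LYP-D3(BJ)/def2-SVP raises the barrier, counted from the reactant at its lowest located minimum, by 4.1 kcal/mol, both in electronic energy in the gas phase. For the other, set against B3LYP-D3(BJ)/def2-SVP, ωB97X-D/def2-SVP//B3LYP-D3(BJ)/def2-SVP raises the barrier, counted from the reactant at its lowest located minimum, by 6.1 kcal/mol, both in electronic energy in the gas phase.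
B: Now the barriers themselves, the geometry's own level at the head.
A: The computed values stand side by side: keeping the structures of the saddle point and of the minima on both sides as B3LYP-D3(BJ)/def2-SVP gave them, the barrier in electronic energy above the reactant at its lowest located minimum in the gas phase is 24.7 kcal/mol at B3LYP-D3(BJ)/def2-SVP, 25.9 kcal/mol at B3LYP/6-31G(d), 22.3 kcal/mol at B3LYP-D3(BJ)/6-31G(d), 26.0 kcal/mol at PBE0-D3(BJ)/def2-TZVP, 28.9 kcal/mol at ωB97X-D/6-311+G(d,p) and 30.8 kcal/mol at ωB97X-D/def2-SVP.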